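What has to happen to the atoms in `CCCC[S:9][O:4][CH2:2][C:8]#[CH:1]>>CCCC[S@@:9]([CH:1]=[C:8]=[CH2:2])=[O:4]`, and how high is the barrier to it?

Let us start with the two bonds at stake: C1-S9 has to be made and C2-O4 has to be broken. As drawn, from left to right, this step is a [2,3]-sigmatropic rearrangement of a propargylic sulfenate to an allenyl sulfoxide.

Now walk patiently along the reactant `[CH:1]#[C:8][CH2:2][O:4][S:9]CCCC` from one end to the other. A straight chain of four carbons ends at S9, and S9 is singly bonded to O4. O4 is singly bonded to the methylene carbon C2, and C2 is singly bonded to C8. C8 carries a triple bond to C1, the terminal carbon with its one hydrogen. So S9 and C1 stand at the two ends of an open chain of five atoms: S9, O4, C2, C8, C1. The butyl chain carries no labels, and none of its bonds changes. Beyond hydrogen, C1 and C2 bear no substituent.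

At the saddle point the reacting atoms form a ring of five atoms. On the way to the product `[CH2:2]=[C:8]=[CH:1][S@@:9](=[O:4])CCCC`, C1-S9 forms and C2-O4 breaks. O4 stays on S9, and O4-S9 rises to a double bond. C8-C2 also rises to a double bond, while C1-C8 drops from a triple to a double bond. What is new is an allene across C1, C8 and C2, with C2 as its methylene end and S9 on C1, which keeps its hydrogen. S9 now bears the butyl chain, O4 and C1, and it is drawn with one definite configuration.

Electronic energies in the gas phase, barriers from the reactant at its lowest located minimum; both levels on geometries from B3LYP-D3(BJ)/def2-SVP. At B3LYP/def2-SVP this step's barrier is 23.8 kcal/mol, at B3LYP-D3(BJ)/def2-SVP 21.7 kcal/mol: a move by -2.1 kcal/mol. That move has a median of -2.3 kcal/mol in its class (42 steps computed alike) and runs from -4.0 kcal/mol to -0.5 kcal/mol in eight of ten: this step lies inside that span. The barrier at B3LYP/def2-SVP with the class's median added came within 1.8 kcal/mol of the barrier at B3LYP-D3(BJ)/def2-SVP in eight of ten or more of these steps: allow for as much on a next step of the class. For this step the sum is 21.5 kcal/mol and the barrier at B3LYP-D3(BJ)/def2-SVP 21.7 kcal/mol: 0.2 kcal/mol apart, within the allowance; with nothing added the two barriers lie 2.1 kcal/mol apart; this step is itself among the 42 steps counted.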